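What sits on the carbons of `CO[C:4]1=[C:9](OC)[C@H:5](OC(C)(C)C)[C:2]1=O`? Four carbons, C2, C4, C9 and C5, close a four-membered ring. C2 bears the carbonyl oxygen. C4 and C9 are joined by the ring's double bond, and each of them carries a methoxy group. C5 bears one hydrogen and a tert-butoxy group, and it is the one saturated carbon of the ring, drawn as a stereocentre. C2 has C4 as one ring neighbour and C5 as the other, and C5 is joined to C9 on its remaining ring side.

What stands on the other side of the arrow? The product is `CO[C:4](/[C:9](OC)=[CH:5]/OC(C)(C)C)=[C:2]=O`, and it holds no ring. The same four carbons now form an open chain, running C2, C4, C9, C5. C2 keeps its oxygen and has double bonds on both sides, one to that oxygen and one to C4. C4 keeps its methoxy group and is linked to C9. C9 keeps its methoxy group and has a double bond to C5. C5 keeps its hydrogen and its tert-butoxy group, and it is now an alkene carbon, so the stereocentre is gone. Both molecules hold the same atoms, and no group passes from one carbon to another.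

The step drawn here, read from left to right, is an electrocyclic ring opening of a cyclobutenone to a vinylketene.

Which bonds change between these two structures? C2-C5 breaks, and it is the one bond drawn as lost. No new bond joins atoms that were apart in the reactant. C2-C4 rises to a double bond. C9-C5 rises to a double bond. C4-C9 drops to a single bond. The double bond of the ring thus gives way to two double bonds at the two ends of the chain.

What do the atoms at the breaking bond carry, and what stands beside them? One end, C2, carries the carbonyl oxygen. The other end, C5, carries the tert-butoxy group and the hydrogen. The two methoxy groups stand on C4 and C9, the pair of carbons that link those two ends.

Energies are electronic, at B3LYP-D3(BJ)/def2-SVP in the gas phase, counted from the minimum at the reactant end of the path; how far a bond has come means the share made of its change in Wiberg bond order between the path's two ends. This step's barrier is 24.7 kcal/mol and its reaction energy +17.6 kcal/mol. The saddle point in numbers: C2-C5 2.24 Å (bond order 0.31). At the saddle point the breaking bond has come 69% of its way; its class, 632 steps computed alike, has a median of 59%, with eight of ten from 56% to 63%: this step lies over the upper end of that span. Of these steps the half with a reaction energy of -1.5 kcal/mol or under has its saddle points at a median of 58%, the other half at 60%: in this class the bonds have come less far at the saddle points of the steps with the lower reaction energies; this step is of the half with the higher reaction energies. Three classes, computed alike and ordered by their median reaction energies, each with that median and, behind it, the median of how far the bonds have come at its saddle points: a retro-Diels-Alder loss of dinitrogen from the bicyclic adduct of an azine and an alkene, 196 steps: -35.2 kcal/mol, 39%; a 6 pi electrocyclic ring closure, 174 steps: -22.7 kcal/mol, 40%; this step's class, 632 steps: -1.5 kcal/mol, 59%. In this step's class the bonds have come within 4 points of the class's median in eight of ten or more of the steps: so much to allow for on a next step of the class; less far the lower that next step's reaction energy.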